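`COC(=O)C[C:2]1=[CH:5][C@H:6]([B:1](C)C)[CH:7]=[CH:8]1`

Two bonds are at stake, B1-C7, which has to be made, and B1-C6, which has to be broken, and you can find both atoms' places in `COC(=O)C[C:2]1=[CH:5][C@H:6]([B:1](C)C)[CH:7]=[CH:8]1>>COC(=O)C[C:2]1=[CH:8][C@@H:7]([B:1](C)C)[CH:6]=[CH:5]1`. The step drawn here, read from left to right, is a [1,5]-sigmatropic shift of a boryl group around a cyclopentadiene ring. The two sides of this step are mirror images of one molecule, which a drawing without stereo marks does not show: the step is degenerate. What is the reactant? It is a five-membered carbon ring, and if you walk round it you meet C2, C5, C6, C7 and C8 in that order. Where are its double bonds? As drawn, they are C2-C5 and C7-C8. Which atom carries the boron? C6 does: it bears B1 and one hydrogen, and it is the one ring carbon with no double bond. B1 carries two methyl groups beside its bond to the ring. What does C2 bear? It bears a methylene group, and that leads on to the methyl ester group. What has to happen to the double bonds? C7-C8 drops to a single bond and C2-C5 drops to a single bond, while C6-C5 rises to a double bond and C8-C2 rises to a double bond. And the product? There C7 bears B1 and one hydrogen, and C6 bears one hydrogen and no boron. Both barriers are electronic energies in the gas phase, counted from the reactant at its lowest located minimum, on geometries from B3LYP-D3(BJ)/def2-SVP. At M06-2X/def2-TZVP this step's barrier is 3.0 kcal/mol, at ωB97M-V/def2-TZVP 4.1 kcal/mol: a move by +1.1 kcal/mol. The 92 steps of its class computed alike show +0.9 kcal/mol in the median for that change, eight of ten between +0.1 kcal/mol and +1.4 kcal/mol: this step lies inside that span. For a next step of this class computed alike, add the class's median to its barrier at M06-2X/def2-TZVP and allow 0.8 kcal/mol either way for the barrier at ωB97M-V/def2-TZVP: it held in eight of ten or more of these steps. By themselves this step's two barriers differ by 1.1 kcal/mol; once the median is added the distance is 0.2 kcal/mol (the sum: 3.9 kcal/mol): within the allowance. This step is not among the 92 steps counted.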